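A: `[Rh+2:1]<-1<-2<-3<-4(<-[n:5]5c(cccc5)-c5[cH:6]c(-c6cc(ccc6)O)cc(-c6ccc(cc6)Cl)n5)([O:4]C(C(C)(C)C)=[O:3])<-[c]5(C)[c]4(C)[c-]1([c]2([c]35C)C)C>>[Rh+2:1]<-1<-2<-3<-4<-5(<-[O:4]=C(C(C)(C)C)[OH:3])(<-[c-]6([c]1([c]4([c]3([c]62C)C)C)C)C)[c:6]1c(nc(-c2ccc(Cl)cc2)cc1-c1cccc(O)c1)-c1cccc[n:5]15` Walk it with me from the chlorine end.

B: A chlorine sits on a benzene ring, and that ring hangs on a pyridine ring, on the carbon beside the ring nitrogen. The same pyridine ring carries a hydroxyphenyl group on the carbon next to C6, and C6 holds H6. The ring carbon on the other side of C6 links to a second pyridine ring, and the nitrogen of that ring, N5, sits on Rh1.

A: What else sits on the metal?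

B: The ligands on Rh1 at the start include pentamethylcyclopentadienyl and pivalate. At the start C6 is within reach of Rh1, a contact that is not drawn.

A: What does the step do?

B: The drawing shows a metalation of an aromatic carbon by rhodium, with the proton passed to a bound carboxylate. By the drawing, Rh1-C6 and H6-O3 form, and C6-H6 breaks.

A: How was it computed?

B: OrbMol v2 (a neural network potential) yielded energies and coordinates. The start is the form with one arm of the carboxylate free, and the cost of getting there from the chelate is not counted.

A: A forecaster saw the kind of step, the drawing and a short note on the start, with no number. The forecaster read a rollover metalation: the ligand held Rh1 through N5, its second ring had turned until C6-H6 faced the metal, and the free oxygen O3 of the pivalate swung toward H6. With C6 already touching Rh1, much of the ring approach seemed paid for at the start, and the forecaster pictured a modest barrier, mostly the cost of stretching C6-H6 while the carboxylate rotated. The cationic, electron-poor metal seemed to acidify H6 and the electron-rich pivalate looked like a good internal base, both pointing to a low saddle, though the aryl group beside C6 and the pentamethylcyclopentadienyl ring added congestion. For the overall energy, the forecaster counted a strong metal-carbon bond and a five-membered chelate as gains, with the acid still held through its carbonyl oxygen O4. Against them stood a tight metal-carboxylate bond traded for a weaker neutral donor, some strain in the chelate and the loss of charge stabilisation by the anionic oxygen, which led to a call of slightly uphill. The saddle was pictured as fairly late and concerted, with the bond from Rh1 to C6 nearly formed, C6-H6 clearly stretched and H6 roughly shared with O3.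

B: OrbMol v2 was fitted to ωB97M-V/def2-TZVPD, and a small network taught at this level on like steps corrected the electronic energies. The whole is a cation with one charge, taken without a counterion. The scale is gas-phase electronic energy, from the starting form. The calculation finds an 8.3 kcal/mol barrier. A single starting conformer lies behind the barrier. For the barrier the guess was 11.0 kcal/mol, 2.7 kcal/mol too high.

A: Where does the step end?

B: The step ends 7.1 kcal/mol below its start. The calculation also gives a return barrier of 15.4 kcal/mol. The forecast of 2.0 kcal/mol for the end minus the start turned out 9.1 kcal/mol too high.

A: And the bonds in play?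

B: Rh1-C6 goes from 2.52 Å in the first minimum to 2.23 Å at the saddle point and to 2.07 Å in the second minimum. The guess for Rh1-C6 in the transition state, 2.20 Å, turned out 0.03 Å too short. C6-H6 runs from 1.09 Å in the first minimum to 1.35 Å in the transition structure. For C6-H6 in the transition state the guess, 1.35 Å, equals what was computed.

A: Where does the proton land?

B: H6-O3 is 1.28 Å at the saddle point and 0.98 Å in the second minimum. The angle C6-H6-O3 is 171° in the transition state.

A: And the other atoms on the metal?

B: Rh1-O4 comes to 2.10 Å in the transition state, against 2.05 Å in the first minimum and 2.17 Å in the second minimum. Rh1-N5 goes from 2.11 Å through 2.09 Å in the transition state to 2.09 Å. The angle N5-Rh1-C6 is 77° in the transition state and 79° in the second minimum.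

A: What lies outside these numbers?

B: Zero-point energy is left out of the electronic energies, while a hydrogen moves in this step. The earlier and later steps of the cycle were left out.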